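Begin with the drawn structures: `c1ccsc1CC(N[C@@H]1C(N2C(=C(/[CH:9]=[CH:6]/S(C)(=O)=O)CS[C@H]12)C(=O)O)=O)=O.o1[cH:3][cH:1][cH:5][cH:8]1>>c1(cccs1)CC(=O)N[C@H]1[C@@H]2N(C(=C(CS2)[C@@H:9]2[C@H:6]([C@@H:3]3O[C@H:8]2[CH:5]=[CH:1]3)S(=O)(=O)C)C(=O)O)C1=O`. This is a Diels-Alder reaction.

What can you read off these drawings? In the substrate, C6 and C9 are the two alkene carbons. C6 carries the methylsulfonyl group, and C9 is joined to a ring alkene of the fused bicyclic system, whose other alkene carbon bears the carboxylic acid. In the furan, the oxygen is bonded to C3 and C8, and C5 and C1 complete the five-membered ring. Which bonds change? Two bonds form, C9-C8 and C6-C3. C6-C9 becomes a single bond. In the product the oxygen bridges C8 and C3, and C5-C1 is a double bond.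

What could you say from the drawings? The forecaster was given the drawings, the bonds that change, the method and what was asked, but no number. The forecaster reasoned that the alkene was polarized in two opposing ways. The forecaster thought the sulfonyl group on C6 would favor electrophilic character at C9. It reasoned that attack at C6 would place negative charge on C9 and delocalize it through the ring alkene into the carboxyl group. The forecaster judged a carbanion next to sulfur to be the less effective alternative. The forecaster concluded that the lowest empty orbital should have a somewhat larger coefficient at C6. The forecaster also thought the large substituent on C9 would hinder approach to that carbon. C6-C3 was expected to be the shorter forming bond at the transition state, with C9-C8 the longer one. The forecaster judged furan a poor diene. It reasoned that the activated alkene would offset this weakness. The forecaster argued that attraction between the large substrate and the furan ring in the gas phase would lower the apparent barrier. The forecaster guessed one figure for the barrier and one length for each forming bond.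

Now to the calculation. The measure is gas-phase electronic energy, from the separated molecules. Energies and coordinates were obtained with a neural network potential, OrbMol v2. The potential stands in for ωB97M-V with def2-TZVPD. A small network taught on like steps at the potential's target DFT level corrected both geometries and energies.

How high is the climb? You are looking at a barrier that comes to 19.2 kcal/mol. The blind guess of 15.0 kcal/mol for the barrier came out 4.2 kcal/mol too low. For the step as a whole, the calculation yields a -14.0 kcal/mol reaction energy, between the separated, relaxed molecules of the two sides. The barrier rests on one initial conformer.

Which way has charge moved? GFN2-xTB yielded both the charges and the Wiberg bond orders. The furan has given up electron density at the saddle point, and the substrate has taken up electron density at the saddle point.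

How far have the bonds changed in that same structure? In the substrate part you find a bond order of 1.42 for C6-C9 at the saddle. Around the furan ring you see a bond order of 1.32 for C8-C5, a bond order of 1.56 for C5-C1 and a bond order of 1.29 for C1-C3. The two forming bonds come with a bond order of 0.39 for C6-C3 and a bond order of 0.34 for C9-C8.

What about the lengths? The new bonds of the product give you the yardstick, with a C6-C3 length of 1.56 Å at the end of the path and C9-C8 at 1.57 Å at the end of the path. The optimised saddle point shows C6-C3 measuring 2.08 Å. The guess of 2.10 Å for C6-C3 was 0.02 Å too long. And the other forming bond? Here you read C9-C8 at 2.14 Å at the transition state. The forecast of 2.32 Å for C9-C8 turned out 0.18 Å too long. The sulfonyl group on the alkene lies under the diene (endo), and the other approach is not told here.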